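Two bonds have to be made in `C[N:3]=[N+:5]=[N-:7].CC[N:9]=[C:1]=S>>CC[n:9]1[n:7][n:5][n:3](C)[c:1]1=S`: N3-C1 and N7-N9. N3 carries the methyl group, N7 is the terminal nitrogen of the azide chain, and N5 stands between them. In the other molecule C1 carries the sulfur and N9 the ethyl group, so the two new bonds tie the ends of the chain to the two atoms of the carbon-nitrogen double bond. The drawn product holds a ring of five atoms, N3, N5, N7, N9 and C1, and the methyl group, the ethyl group and the sulfur stay on the atoms that brought them. No bond is drawn as cut through; C1-N9 drops to a single bond, and N3-N5 drops to a single bond as well. As drawn, from left to right, this step is a 1,3-dipolar cycloaddition of an organic azide to an isothiocyanate. This way round at the carbon-nitrogen double bond is computed here as a rival to the others; whether partners of these two kinds take it in an experiment is not said here.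

The saddle point and the minima on both sides were optimised at B3LYP-D3(BJ)/def2-SVP in gas phase. At the saddle point the reacting atoms form a ring of five atoms. Every other level in this account is a single point on those geometries. How high is the barrier at the level of the optimisation? What number does each single point put on the same saddle point? And what reaction energy belongs to each level? Unless something else is named, an energy here is an electronic energy at B3LYP-D3(BJ)/def2-SVP in the gas phase, and a barrier is counted from the separated molecules. For the step as drawn, the calculation arrives at a barrier in electronic energy above the separated molecules at B3LYP-D3(BJ)/def2-SVP in the gas phase that comes to 18.6 kcal/mol.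

Now the single points, taken one after another. The first of them yields a barrier in electronic energy above the separated molecules at B3LYP/6-31G(d)//B3LYP-D3(BJ)/def2-SVP in the gas phase that comes to 25.3 kcal/mol. The second brings a barrier in electronic energy above the separated molecules at B3LYP/def2-SVP//B3LYP-D3(BJ)/def2-SVP in the gas phase that comes to 25.0 kcal/mol. The third shows a barrier in electronic energy above the separated molecules at B3LYP-D3(BJ)/def2-TZVP//B3LYP-D3(BJ)/def2-SVP in the gas phase that comes to 23.1 kcal/mol. The series closes with a barrier in electronic energy above the separated molecules at ωB97X-D/6-311+G(d,p)//B3LYP-D3(BJ)/def2-SVP in the gas phase that comes to 21.9 kcal/mol.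

The same levels can also be asked what separates the two sides of the step. The optimisation's own level assigns a -35.6 kcal/mol reaction energy in electronic energy between the separate, relaxed molecules of the two sides at B3LYP-D3(BJ)/def2-SVP in the gas phase. The first single point carries a -29.2 kcal/mol reaction energy in electronic energy between the separate, relaxed molecules of the two sides at B3LYP/6-31G(d)//B3LYP-D3(BJ)/def2-SVP in the gas phase. The second carries a -28.4 kcal/mol reaction energy in electronic energy between the separate, relaxed molecules of the two sides at B3LYP/def2-SVP//B3LYP-D3(BJ)/def2-SVP in the gas phase. The third comes to a -28.2 kcal/mol reaction energy in electronic energy between the separate, relaxed molecules of the two sides at B3LYP-D3(BJ)/def2-TZVP//B3LYP-D3(BJ)/def2-SVP in the gas phase. The series closes with a -38.3 kcal/mol reaction energy in electronic energy between the separate, relaxed molecules of the two sides at ωB97X-D/6-311+G(d,p)//B3LYP-D3(BJ)/def2-SVP in the gas phase.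

How far does each barrier stand from the one at the level of the optimisation? Set against B3LYP-D3(BJ)/def2-SVP, B3LYP/6-31G(d)//B3LYP-D3(BJ)/def2-SVP raises the barrier, counted from the separated molecules, by 6.7 kcal/mol, both in electronic energy in the gas phase. The dispersion term has an entry of its own: at B3LYP-D3(BJ)/def2-SVP, in electronic energy, the D3(BJ) dispersion term lowers the barrier, counted from the separated molecules, by 6.4 kcal/mol. Then comes the next single point: set against B3LYP-D3(BJ)/def2-SVP, B3LYP-D3(BJ)/def2-TZVP//B3LYP-D3(BJ)/def2-SVP raises the barrier, counted from the separated molecules, by 4.5 kcal/mol, both in electronic energy in the gas phase. For the last single point, set against B3LYP-D3(BJ)/def2-SVP, ωB97X-D/6-311+G(d,p)//B3LYP-D3(BJ)/def2-SVP raises the barrier, counted from the separated molecules, by 3.3 kcal/mol, both in electronic energy in the gas phase.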